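`Cl/[CH:9]=[CH:3]\[CH:2]=[CH2:7].O=[N+]([O-])[C:4]#[C:8]C(F)(F)F`

Two bonds have to be made, C7-C8 and C9-C4, and the reaction as drawn shows where they go: `Cl/[CH:9]=[CH:3]\[CH:2]=[CH2:7].O=[N+]([O-])[C:4]#[C:8]C(F)(F)F>>O=[N+]([O-])[C:4]1=[C:8](C(F)(F)F)[CH2:7][CH:2]=[CH:3][C@H:9]1Cl`. No bond has to be broken outright, yet others change around the forming ring. C3-C9 and C7-C2 drop to a single bond, and C2-C3 rises to a double bond. C8-C4, drawn triple in the alkyne `O=[N+]([O-])C#CC(F)(F)F`, stands double in the product.

As drawn, from left to right, this step is a Diels-Alder reaction with an alkyne as the dienophile.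

Which atoms do the new bonds join? C9 carries the chlorine in the diene `[CH2:7]=[CH:2]/[CH:3]=[CH:9]\Cl`, and C7 is its methylene end. C4 carries the nitro group and C8 the trifluoromethyl group. The new bond C9-C4 joins the chlorine-bearing carbon to the nitro-bearing carbon, and the new bond C7-C8 joins the methylene end to the carbon with the trifluoromethyl group. The product `O=[N+]([O-])[C:4]1=[C:8](C(F)(F)F)[CH2:7][CH:2]=[CH:3][C@H:9]1Cl` holds a ring of six carbons, with C2 and C3 completing it.

How high does the saddle point of this step stand? What follows is electronic energy at ωB97M-V/def2-TZVP on geometries from B3LYP-D3(BJ)/def2-SVP in the gas phase, with each barrier counted from the separated molecules, wherever nothing else is named. For this step the calculation arrives at a barrier that comes to 15.4 kcal/mol above the separated molecules, in electronic energy at ωB97M-V/def2-TZVP//B3LYP-D3(BJ)/def2-SVP in the gas phase.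

What does each level give for these same structures? Side by side, one set of structures, the saddle point and the minima on both sides as optimised at B3LYP-D3(BJ)/def2-SVP, gives a barrier in electronic energy above the separated molecules in the gas phase of 8.8 kcal/mol at B3LYP-D3(BJ)/def2-SVP, 8.8 kcal/mol at B3LYP-D3(BJ)/6-31G(d), 14.3 kcal/mol at ωB97X-D/def2-SVP, 17.6 kcal/mol at ωB97X-D/def2-TZVP and 15.4 kcal/mol at ωB97M-V/def2-TZVP.

And how does each level compare with the one that produced the geometries? Staying with the same functional, from B3LYP-D3(BJ)/def2-SVP to B3LYP-D3(BJ)/6-31G(d)//B3LYP-D3(BJ)/def2-SVP the barrier, counted from the separated molecules, moves by 0.0 kcal/mol: the two values count as about the same; both barriers are in electronic energy in the gas phase. Turning to the next functional, from B3LYP-D3(BJ)/def2-SVP to ωB97X-D/def2-SVP//B3LYP-D3(BJ)/def2-SVP the barrier, counted from the separated molecules, rises by 5.5 kcal/mol; both barriers are in electronic energy in the gas phase. On the same structures, from B3LYP-D3(BJ)/def2-SVP to ωB97X-D/def2-TZVP//B3LYP-D3(BJ)/def2-SVP the barrier, counted from the separated molecules, rises by 8.8 kcal/mol; both barriers are in electronic energy in the gas phase.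

Where does the step lead once the saddle point is passed? The step shows a -78.7 kcal/mol reaction energy between the minima at the two ends of the path, in electronic energy at B3LYP-D3(BJ)/def2-SVP in the gas phase. The path has a -81.2 kcal/mol reaction energy between the minima at the two ends of the path, in electronic energy at ωB97M-V/def2-TZVP//B3LYP-D3(BJ)/def2-SVP in the gas phase.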